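Given the drawing `C[N:2]=[C:7]=NC1CCC1.C[C:4](=[O:6])[OH:1]>>C[NH:2]/[C:7](=N/C1CCC1)[O:6][C:4](C)=[O:1]`, the forecaster thought that the carboxyl group would act through two ends at once.

As drawn, from left to right, this step is an addition of a carboxylic acid to a carbodiimide over a ring of six, giving the O-acylisourea. Partner A is `C[N:2]=[C:7]=NC1CCC1`, which bears N2 and C7, and partner B is `C[C:4](=[O:6])[OH:1]`, which bears O1, C4, H1 and O6. In partner A, C7 is the central carbon between two nitrogens; N2 carries the methyl group, and the other nitrogen carries the cyclobutyl ring. In partner B, C4 carries the doubly bonded O6 and the singly bonded O1, and H1 is attached to O1. As drawn, N2-H1 and C7-O6 form and O1-H1 breaks. On the product side, C4-O1 rises to a double bond, while O6-C4 and N2-C7 each drop to a single bond.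

The forecaster reasoned that O6 would attack the electron-poor carbon C7 and that H1 would pass to N2. It reasoned that both oxygens belong to one carboxyl group, so the proton shift and the carbon-oxygen bond formation should run within one cyclic arrangement. The forecaster assumed that the proton would already be in position in the complex. The main cost should then be bending the carbodiimide and bringing O6 onto C7. The forecaster judged that this cost would fix the barrier above the complex. The proton was expected to stand roughly midway at the transition state and still closer to O1. N2-H1 should be somewhat stretched, and C7-O6 should be partly formed. The forecaster concluded that the transition state would be central.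

In the calculation, the path runs in one stage, and the saddle point carries a single imaginary frequency of 370i cm-1. O1-H1 makes up 53% of the stretching of the three forming and breaking bonds in the imaginary mode, while N2-H1 makes up 24% of the stretching of the three forming and breaking bonds in the imaginary mode and C7-O6 makes up 24% of the stretching of the three forming and breaking bonds in the imaginary mode.

How high is this saddle point? Energies come with a convention: unless something else is named, an energy here is an electronic energy at ωB97M-V/def2-TZVP on geometries from B3LYP-D3(BJ)/def2-SVP in the gas phase, and a barrier is counted from the complex of the two partners. The climb comes out as a barrier of 17.4 kcal/mol in electronic energy above the complex of the two partners at ωB97M-V/def2-TZVP//B3LYP-D3(BJ)/def2-SVP in the gas phase. The blind forecast of 17.0 kcal/mol for the barrier in electronic energy above the complex of the two partners at ωB97M-V/def2-TZVP//B3LYP-D3(BJ)/def2-SVP in the gas phase came out 0.4 kcal/mol too low, which counts as a hit. The path ends with a -4.9 kcal/mol reaction energy in electronic energy between the minima at the two ends of the path at ωB97M-V/def2-TZVP//B3LYP-D3(BJ)/def2-SVP in the gas phase.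

Now the geometry of the proton's passage. The path opens with O1-H1 at 1.00 Å at the reactant end of the path. The optimised saddle point has O1-H1 at 1.38 Å at the transition state. The forecast of 1.12 Å for O1-H1 came out 0.26 Å too short. On the receiving nitrogen, the same structure has N2-H1 at 1.14 Å. The forecast of 1.35 Å for N2-H1 came out 0.21 Å too long. The path closes on this side with N2-H1 at 1.02 Å at the product end of the path. The bond between the partners' heavy atoms comes next, with C7-O6 at 2.12 Å at the transition state and then C7-O6 at 1.42 Å at the product end of the path.

What do the frontier orbitals offer? Partner A brings the HOMO of partner A at -6.6 eV at B3LYP-D3(BJ)/def2-SVP, and partner B brings the LUMO of partner B at 0.2 eV at B3LYP-D3(BJ)/def2-SVP. The gap from the HOMO of partner A to the LUMO of partner B at B3LYP-D3(BJ)/def2-SVP, 6.8 eV, is smaller than the gap from the HOMO of partner B to the LUMO of partner A at B3LYP-D3(BJ)/def2-SVP, 8.4 eV. A term needs fixing before the electrons are followed: by bond order is meant the Wiberg bond order in the IAO basis, by charge the IAO charge, at B3LYP-D3(BJ)/def2-SVP. Between the partners, partner A has given up 0.24 e of charge at the transition state, and partner B has taken up 0.24 e of charge at the transition state.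

How far has each bond come? The saddle point carries N2-H1 with a bond order of 0.58 at the transition state, O1-H1 with a bond order of 0.29 and C7-O6 with a bond order of 0.22. Around the ring, the same structure shows C4-O1 with a bond order of 1.45, N2-C7 with a bond order of 1.48 and O6-C4 with a bond order of 1.44. N2-H1 stands at 63% of its change in bond order, O1-H1 stands at 64% of its change in bond order, and C7-O6 stands at 24% of its change in bond order. Along the path C7-O6 lags behind O1-H1, and along the path O1-H1 and N2-H1 change together. On average the three forming and breaking bonds stand at 50% of their change in bond order at the transition state. The blind forecast that the transition state would be central holds: this is a central transition state.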